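`C[C:7]#[CH:5].COC(=O)c1ccc([S:6][OH:2])cc1>>COC(=O)c1ccc([S@@:6]([C:7](C)=[CH2:5])=[O:2])cc1`

`C[C:7]#[CH:5].COc1ccc([S:6][OH:2])cc1>>COc1ccc([S@@:6]([C:7](C)=[CH2:5])=[O:2])cc1`

Taken from left to right as drawn, the one reaction is a syn addition of a sulfenic acid to an alkyne over five centres, giving the vinyl sulfoxide and so is the other.

The alkyne on the left-hand side is the same in both reactions: propyne, whose terminal carbon C5 carries a hydrogen and whose internal carbon C7 carries a methyl group. The other molecule on the left-hand side, in the 4-(methoxycarbonyl)phenyl member as in the 4-methoxyphenyl member, is an aryl sulfenic acid in which S6 is bonded to the ring and to O2, and O2 is bonded to H2. The right-hand side of each member is one molecule, a vinyl sulfoxide. In both members, the right-hand side has two bonds that the left-hand side lacks: C7-S6 and C5-H2. C5 is a methylene end on the right-hand side. The bond O2-H2 is gone. C5-C7 is a triple bond on the left-hand side and a double bond on the right-hand side, and the sulfur-oxygen bond, single on the left-hand side, is double on the right-hand side. The one group that is changed is the substituent on the aromatic ring: the 4-(methoxycarbonyl)phenyl member carries a methyl ester group there, the 4-methoxyphenyl member a methoxy group. On each side of each reaction, this group is para to the ring carbon bonded to S6. It sits on no atom whose bonds change and next to none: it is further off, across the ring from S6.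

Only the kind of energy changes; level and medium stay B3LYP-D3(BJ)/def2-SVP and the gas phase; neither kind of energy has structures of its own: structures and harmonic frequencies are those of B3LYP-D3(BJ)/def2-SVP; a difference of 1.0 kcal/mol or less is too close to call; above that, the lower reaction energy is the more negative or less positive one; a reaction energy is, for both members, the difference between the separate, relaxed molecules of the two sides, left-hand side subtracted from right-hand side; in the free energies the temperature is 298.15 K and each molecule is an ideal gas at 1 atm; both reactions join two molecules into one; the entropy lost with the free motion of two molecules enters only the free energy, with a plus sign.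

The 4-(methoxycarbonyl)phenyl member has a reaction energy of -23.7 kcal/mol in electronic energy, the 4-methoxyphenyl member one of -25.8 kcal/mol; the difference comes to 2.1 kcal/mol, and the lower value belongs to the 4-methoxyphenyl member.

For the reaction energy in free energy the calculation returns -9.5 kcal/mol for the 4-(methoxycarbonyl)phenyl member and -11.3 kcal/mol for the 4-methoxyphenyl member, so that the 4-methoxyphenyl member lies 1.8 kcal/mol lower.

Run the 4-methoxyphenyl member's reaction forwards and the 4-(methoxycarbonyl)phenyl member's backwards, on paper: the energy of that exchange is the 4-methoxyphenyl member's reaction energy less the 4-(methoxycarbonyl)phenyl member's.

On going from electronic energy to free energy the reaction energy of the 4-(methoxycarbonyl)phenyl member shifts by +14.2 kcal/mol, the one of the 4-methoxyphenyl member by +14.5 kcal/mol; the difference was -2.1 kcal/mol and becomes -1.8 kcal/mol: a change of 0.3 kcal/mol.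

In this class, where 217 pairs of 172 reactions are counted, 0.4 kcal/mol is the median size of a difference's change, 14.9 kcal/mol that of a reaction energy's shift; in eight pairs out of ten the change is 0.8 kcal/mol or less; a lower member can be named in electronic energy in 144 pairs: in free energy the same member is lower in 135, the other in none, and the call is too close in 9; this pair was itself counted.

If a further pair from the class is to be judged, no correction is applied: the difference in electronic energy is taken over in free energy, and eight times out of ten that misses by 0.8 kcal/mol or less; the lower member stays the lower in 135 of 144 pairs that can be ranked; single reaction energies are shifted at least twice as much, 14.9 kcal/mol against 0.4 kcal/mol in the median; the 0.8 kcal/mol reflects how the differences scatter, not how accurate the harmonic treatment is.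

Carried over unchanged, this pair's difference would be off by 0.3 kcal/mol, within the 0.8 kcal/mol allowed; and the 4-methoxyphenyl member keeps the lower reaction energy from electronic energy to free energy.

How often such an estimate holds was counted on some computed cases of the class; for further cases it may hold less often.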